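`CCC(=O)c1cc[c:6]([O:4]/[C:5](C(F)(F)F)=[N:3]/C)cc1>>CCC(=O)c1cc[c:6]([N:3](C)[C:5](C(F)(F)F)=[O:4])cc1`

`C/[N:3]=[C:5](\C(F)(F)F)[O:4][c:6]1ccc([N+](=O)[O-])cc1>>C[N:3]([C:5](C(F)(F)F)=[O:4])[c:6]1ccc([N+](=O)[O-])cc1`

Read from left to right, both reactions drawn here are of one class: each is a Chapman rearrangement.

What stays the same in both reactions is the reacting core: a benzene ring whose carbon C6 carries O4, with O4 joined to C5, and C5 bearing a trifluoromethyl group and a double bond to N3, which bears a methyl group. Each reactant is an aryl imidate, and C6, O4, C5 and N3 form a chain of four labelled atoms. In the propanoyl member and the nitro member alike, the two ends of this chain become bonded: C6-N3 forms and C6-O4 breaks. Within the chain, C5-N3 drops to a single bond and O4-C5 rises to a double bond. The one group that is changed stands on the ring, on the carbon para to C6. In the propanoyl member that carbon holds a propanoyl group, a ketone whose carbonyl carbon is joined to the ring and bears an ethyl group; in the nitro member it holds a nitro group, joined to the ring through its nitrogen. Two ring carbons lie between this position and C6 along either path round the ring, which places the group further off than any atom next to a reacting atom. Each product is a tertiary trifluoroacetamide: N3 carries the methyl group, the para-substituted ring and C5, and C5 carries the trifluoromethyl group and O4 as its carbonyl oxygen.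

Both levels use one set of geometries, optimised at B3LYP-D3(BJ)/def2-SVP; no lower barrier is named where the two lie within 1.0 kcal/mol; the two barriers have the same kind of zero: the reactant at its lowest located minimum; the numbers compared are electronic energies in the gas phase. For the propanoyl member the barrier at B3LYP-D3(BJ)/def2-SVP is 41.9 kcal/mol, for the nitro member it is 40.5 kcal/mol: the two lie 1.4 kcal/mol apart, and the nitro member has the lower barrier. At B3LYP-D3(BJ)/def2-TZVP one finds a barrier of 40.4 kcal/mol for the propanoyl member and of 39.2 kcal/mol for the nitro member: the two lie 1.2 kcal/mol apart, and the nitro member has the lower barrier. The propanoyl member's barrier moves by -1.5 kcal/mol from B3LYP-D3(BJ)/def2-SVP to B3LYP-D3(BJ)/def2-TZVP, the nitro member's by -1.3 kcal/mol; the nitro member's barrier less the propanoyl member's makes a gap of -1.4 kcal/mol before the change and of -1.2 kcal/mol after, a move of 0.2 kcal/mol. Among 178 counted pairs that 132 reactions of the class form, the sizes of the moves have these medians: 0.6 kcal/mol for a barrier, 0.3 kcal/mol for a gap; for eight of ten gaps the move is 0.7 kcal/mol or less; counted over the 99 pairs whose gap is called at B3LYP-D3(BJ)/def2-SVP: the same order at B3LYP-D3(BJ)/def2-TZVP in 83, the other order in none, too close to call in 16; the count takes in this pair too. Turning to a further pair of the class, what the gap is at B3LYP-D3(BJ)/def2-SVP serves as the estimate at B3LYP-D3(BJ)/def2-TZVP, and eight of ten stay within 0.7 kcal/mol of that; a single barrier is another matter: its median move, 0.6 kcal/mol, is at least twice the gap's, 0.3 kcal/mol; what is counted is what the change of level does to a pair's gap, not the error of either level. Worked on this pair: a move of 0.2 kcal/mol, within the allowance of 0.7 kcal/mol; the nitro member has the lower barrier at B3LYP-D3(BJ)/def2-SVP and at B3LYP-D3(BJ)/def2-TZVP alike: the order holds.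

How often such an estimate holds was counted on some computed cases of the class; for further cases it may hold less often.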